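How high is the barrier in this copper hydride step? Let us take the drawing first and come to the figure at the end of the walk.

Here is the step, start on the left and end on the right: `[CuH:1]<-1(<-[C]2N(C)C(C)=C(N2C)C)<-[CH:3](=[CH2:4]1)Cc1cc(ccc1OC)/C=C/C(=O)/C=C/c1ccc(N(C)C)cc1>>[Cu:1](<-[C]1N(C(=C(N1C)C)C)C)[CH2:4][CH2:3]Cc1cc(/C=C/C(=O)/C=C/c2ccc(N(C)C)cc2)ccc1OC`

Arrows mark ligand atoms that lend electrons to the metal, and arrows from neighbouring carbons stand for one side-on hold. With that reading, look at what sits on Cu1 at the start. H1 is bonded to it as a hydride, and the alkene C3-C4 lies on it by both carbons. The ligands of Cu1 at the start include a tetramethyl imidazolylidene carbene. That carbene is a five-membered ring with two nitrogens, bonded to Cu1 through the carbon between them.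

Now the alkene. C4 is its end carbon, a methylene. C3 is its inner carbon, and it carries a methylene that leads to a benzene ring. That ring holds a methoxy group and a dienone chain, and a dimethylaminophenyl group stands at the end of the chain.

What happens here is the shift of a hydride from copper to the inner carbon of a bound alkene. As drawn, C3-H1 forms, and Cu1-H1 and Cu1-C3 break. In the end drawing the carbene stays on Cu1, and C4 is bonded to Cu1 as the carbon of a copper alkyl. The neural network potential OrbMol v2 yielded coordinates and energies; the potential was trained to reproduce ωB97M-V/def2-TZVPD, and a small network, taught at that level on copper hydride insertions that leave copper on the inner carbon and on like steps at other metals, but on none that leave copper on the end carbon, corrected both geometries and energies.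

Next come the questions the drawing leaves open. Which way round does the addition run? The direction of addition was fixed by the drawing and not chosen by the calculation, and the direction with Cu1 on C3 is not told here. Did the dienone chain get a turn? No other reactive group of the molecule was examined. Where does this step sit in the catalytic story? This is a single step of the cycle, from a complex taken as already formed. Which spin state was used? The complex was taken as a singlet at all three points.

Let us follow the atoms through the three points. At the outset Cu1-H1 is 1.59 Å, at the top 1.64 Å. C3-H1 is 1.58 Å at the top. Cu1-C3 is 2.06 Å both at the outset and at the top. At the outset C3-C4 is 1.38 Å, at the top 1.44 Å. Bond lengths at the end are left out, as too few were checked.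

Now back to your question. Barriers count from the starting minimum, in gas-phase electronic energy. The step passes over a saddle point 14.6 kcal/mol above the start. The barrier comes from a single initial conformer. And the finish? The end lies 20.7 kcal/mol below the start. Carry one note with the figure: zero-point energy is left out of the electronic energies, and a hydrogen moves in this step.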